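Notes to self on the two unimolecular channels of `[CH2:2]=[C:5](C)[CH2:8][N:4]([CH3:6])[CH:7]=O`. Read the drawn structure before anything else. N4 carries three groups: a formyl group, a methyl group and a methallyl group. In the methallyl arm the methylene carbon C8 is bonded to N4 and to C5, C5 bears a methyl group, and C5 is double-bonded to the terminal methylene carbon C2. The methyl carbon on N4 is C6, and H6 is one of its hydrogens. The formyl carbon is C7.

The fork. Channel 2 is `C[C:5](=[CH2:2])[CH2:8][N:4](C=O)[CH3:6]>>O=C[N:4]=[CH2:6].C[C:5]([CH3:2])=[CH2:8]`. C2-H6 forms, H6-C6 breaks and C8-N4 breaks. In the drawn product C6-N4 rises to a double bond, C5-C8 rises to a double bond, and C2-C5 drops to a single bond. Two molecules result, `C=NC=O` and `C=C(C)C`. The reacting atoms make a ring of six atoms at the transition state.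

Channel 1 is `C[C:5](C[N:4](C)[CH:7]=O)=[CH2:2]>>C[C:5]1([CH2:2][CH:7]=O)C[N:4]1C`. C7-C2 forms, N4-C5 forms and N4-C7 breaks, and C5-C2 drops to a single bond. The product `C[N:4]1C[C:5]1(C)[CH2:2][CH:7]=O` is one molecule with a three-membered ring that holds N4 and C5. The reacting atoms make a ring of four atoms at the transition state.

What would one expect from the structures alone? The forecaster reasoned that the six-membered arrangement of channel 2 should be comfortable for moving a hydrogen between two carbons. It thought that the formyl group on nitrogen would weaken the push from nitrogen and would keep that barrier from being small. For channel 1 the forecaster pictured four reacting centres in a tight, twisted arrangement with poor overlap. It reasoned that breaking an amide bond while building a three-membered ring at a quaternary carbon should cost a lot. The forecaster expected that channel 2 would have the clearly lower barrier.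

Now the saddle points, with one definition up front: by bond order is meant the Wiberg bond order in the IAO basis, by charge the IAO charge, at B3LYP-D3(BJ)/def2-SVP on the data set's geometries. For channel 2 the calculation gives this on the hydrogen transfer: C2-H6 has made 49% of its change in bond order at the transition state of channel 2, and H6-C6 has made 52% of its change in bond order. Side by side, H6-C6 and C2-H6 are about equally far along at the transition state of channel 2. For the bond between carbon and nitrogen, C8-N4 has made 60% of its change in bond order at the transition state of channel 2. The charges there come out as 0.13 e on H6, -0.28 e on N4 and -0.31 e on C2.

For channel 1 the calculation gives that C7-C2 has made 64% of its change in bond order at the transition state of channel 1, and N4-C5 has made 47% of its change in bond order. For the amide bond, N4-C7 has made 38% of its change in bond order. On the formyl shift against the ring closure: at the transition state of channel 1, C7-C2 is further along than N4-C5. On the two bonds at C7: at the transition state of channel 1, C7-C2 is further along than N4-C7. The charges I want to remember are 0.27 e on C7 at the transition state of channel 1 and -0.36 e on C2. As to position, the transition state is central in both channels.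

Energies next, convention noted once: energies are given in electronic energy at B3LYP-D3/TZVP in the gas phase, unless something else is named, and a barrier is counted from the reactant as the data set optimised it on its own. The energies are the RGD1 data set's own, at B3LYP-D3/TZVP; the set assigned each saddle point to its reaction with a trained classifier and reports no path followed from any of them at a DFT level; bond orders and charges are ours, at B3LYP-D3(BJ)/def2-SVP on the data set's geometries.

On which barrier sits where: the blind forecast that channel 2 would have the lower barrier holds: the barrier in electronic energy at B3LYP-D3/TZVP in the gas phase (above the reactant as the data set optimised it on its own) on channel 1, 70.4 kcal/mol, is higher than that on channel 2, 57.4 kcal/mol. From the calculation, the barrier in electronic energy at B3LYP-D3/TZVP in the gas phase (above the reactant as the data set optimised it on its own) of channel 2 lies 13.0 kcal/mol below that of channel 1. The verdict is that channel 2 is favoured over channel 1, of the channels that the data set holds from this reactant. On the size of the gap: the blind forecast of 20.0 kcal/mol for the gap by which channel 2 would lie below the other, both barriers taken in electronic energy at B3LYP-D3/TZVP in the gas phase (above the reactant as the data set optimised it on its own), came out 7.0 kcal/mol too large. For the two product sides, the reaction energy in electronic energy at B3LYP-D3/TZVP in the gas phase (between the molecules of the two sides, each as the data set optimised it on its own) on channel 1, 31.8 kcal/mol, is higher than that on channel 2, 28.5 kcal/mol.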